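`[Pd+:2](<-[P:4](C(C)(C)C)(c1c(-c2ccccc2)cccc1)C(C)(C)C)(<-[OH:5][B-:6]1(OCCO1)[c:1]1ccc(F)cc1)[c:3]1nn[nH]c1-c1ccc(cc1)C`

The two aryl groups sit on different atoms: a fluorophenyl group is bound through C1 to B6, and a triazole ring carrying a methylphenyl group is bound through C3 to Pd2. The step is drawn here: `[Pd+:2](<-[P:4](C(C)(C)C)(c1c(-c2ccccc2)cccc1)C(C)(C)C)(<-[OH:5][B-:6]1(OCCO1)[c:1]1ccc(F)cc1)[c:3]1nn[nH]c1-c1ccc(cc1)C>>[Pd:2]([c:1]1ccc(F)cc1)([c:3]1c(-c2ccc(cc2)C)[nH]nn1)(<-[P:4](C(C)(C)C)(C(C)(C)C)c1ccccc1-c1ccccc1)<-[OH:5][B:6]1OCCO1`. The step is a transmetalation from a bound boronate. Reading the start form atom by atom, Pd2 carries C3, P4 and O5, with a positive charge on Pd2 and a negative charge on B6. OrbMol v2 (a neural network potential) yielded both energies and geometries. The hydroxyl oxygen O5 links Pd2 to B6, and B6 also belongs to a ring built from an ethylene glycol unit. The phosphine is biphenylyl di-tert-butylphosphine, bound through P4. At the start C1 is bound to B6 and already reaches the fourth site on Pd2. In the end form, Pd2 is neutral and holds both aryl groups, while B6 is neutral and remains attached to O5. Which group moves, and to which atom? C1 leaves B6 for Pd2. How far along is this transfer at the top? Pd2-C1 goes from 2.35 Å at the outset to 2.12 Å at the top and to 2.04 Å at the finish. C1-B6 is 1.64 Å at the outset and 2.03 Å at the top. What becomes of the other bonds around Pd2 and B6 along the way? Pd2-P4 moves from 2.30 Å through 2.37 Å at the top to 2.44 Å. B6-O5 passes from 1.53 Å through 1.45 Å at the top to 1.39 Å. Pd2-C3 runs from 1.97 Å through 1.97 Å at the top to 1.96 Å. Pd2-O5 is 2.12 Å at the outset and 2.16 Å at the top. How are the groups arranged around Pd2 at the top? At the top C1 stands opposite P4, and O5 opposite C3. The potential approximates ωB97M-V/def2-TZVPD. What does the passage from start to end cost? The scale is gas-phase electronic energy, from the starting form. The step passes over a barrier of 10.6 kcal/mol. The barrier belongs to a single initial conformer. The end lies at 0.4 kcal/mol against the start, which counts as level. This is a single step of the cycle, from a complex taken as formed.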